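In `Brc1cc[c:4]([O:5]/[CH:7]=[N:1]/c2ccccc2)cc1>>Brc1cc[c:4]([N:1](c2ccccc2)[CH:7]=[O:5])cc1`, the bond to be made is C4-N1 and the bond to be broken is C4-O5. The step drawn here, read from left to right, is a Chapman rearrangement. The molecule on the left is an aryl formimidate, an open-chain compound in which two benzene rings are linked through a chain of three atoms: O5, C7 and N1. C4 is a carbon of one benzene ring, and a bromine atom stands on the ring carbon para to it. The two ring carbons flanking C4 each carry a hydrogen atom. O5 has two neighbours, C4 and C7, and it links the brominated ring to the chain. C7 carries one hydrogen atom and is drawn with a double bond to N1. N1 has no hydrogen atom; its second neighbour is a carbon of an unsubstituted phenyl ring. The molecule on the right is an isomer of the one on the left, a formamide whose nitrogen bears two aryl groups. C4 passes from O5 to N1. N1 has three neighbours in this molecule: C4 of the para-bromophenyl ring, a carbon of the phenyl ring, and C7. O5 has C7 as its sole neighbour and is a carbonyl oxygen, and C7 is a formyl carbon. Between these atoms, C7-N1 drops to a single bond and O5-C7 rises to a double bond. Each reaction energy is taken between the reactant and the product, each at its lowest located minimum; both levels are run on one set of geometries, from B3LYP-D3(BJ)/def2-SVP; all energies are electronic energies in the gas phase. The reaction energy of this step is -17.9 kcal/mol at B3LYP-D3(BJ)/def2-SVP, -17.8 kcal/mol at ωB97M-V/def2-TZVP: the reaction energy shifts by +0.1 kcal/mol. Among the 151 steps counted for this class, the median shift is +1.2 kcal/mol, with eight of ten between 0.0 kcal/mol and +2.1 kcal/mol; this step is among those counted and lies inside that span. With a further step of this class in hand, add 1.2 kcal/mol to the value at B3LYP-D3(BJ)/def2-SVP, and the result estimates its reaction energy at ωB97M-V/def2-TZVP, allowing 1.2 kcal/mol (how far the span above reaches from its median); such a margin covers the move from one level to the other and says nothing of the error left at the second. This step by the rule: -17.9 kcal/mol plus 1.2 kcal/mol comes to -16.7 kcal/mol, against -17.8 kcal/mol at ωB97M-V/def2-TZVP, a gap of 1.1 kcal/mol, inside the margin.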